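`O=[C:8]=[C:6](Cl)Cl.Fc1ccccc1C[C:5]#[CH:7]`

Two bonds have to form, C6-C5 and C8-C7. I write the step out: `O=[C:8]=[C:6](Cl)Cl.Fc1ccccc1C[C:5]#[CH:7]>>O=[C:8]1[C:6](Cl)(Cl)[C:5](Cc2ccccc2F)=[CH:7]1`. No bond breaks outright. C6-C8 drops to a single bond. C7-C5 is drawn triple on the left and double on the right. As drawn, from left to right, this step is a [2+2] cycloaddition of a ketene with an alkyne to a cyclobutenone.

I read the partners one at a time. In the ketene, C8 carries the oxygen and C6 carries both chlorines. In the alkyne, C7 is the terminal carbon with its hydrogen. C5 carries the methylene group that leads to the fluorinated benzene ring. The fluorine stands on the ring carbon next to the one bearing that methylene group. None of these substituents changes its bonds as drawn. Each new bond links one ketene carbon to one alkyne carbon: C8 goes to C7, and C6 goes to C5.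

The product carries a four-membered ring. I walk round it: C8, C6, C5, C7, and back to C8. The oxygen stays on C8, the chlorines stay on C6, and the ring double bond runs between C5 and C7. C7 keeps its hydrogen. That settles the connections. The drawing stops there, and I turn to the calculation.

The level is B3LYP-D3(BJ)/def2-SVP in the gas phase, the energies are given in electronic energy and a barrier is counted from the complex of the two partners, unless something else is named. Bond orders are Wiberg bond orders in the IAO basis.

Where does the transition state lie? The transition state lies at 21% of the stretch of the path in which the bonds change. How high is it? The calculation gives a 15.2 kcal/mol barrier in electronic energy above the complex of the two partners at B3LYP-D3(BJ)/def2-SVP in the gas phase. Right beside it stands a 19.1 kcal/mol barrier in electronic energy above the complex of the two partners at ωB97M-V/def2-TZVP//B3LYP-D3(BJ)/def2-SVP in the gas phase.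

At that transition state I read C6-C5 and C8-C7. 21% into the stretch of the path in which the bonds change, the electronic energy at B3LYP-D3(BJ)/def2-SVP in the gas phase stands at 15.2 kcal/mol above the complex of the two partners; C6-C5 is 2.84 Å long (bond order 0.09), C8-C7 is 1.79 Å long (0.50). Which of C6-C5 and C8-C7 has come further at this saddle point? C8-C7 is further along than C6-C5 at the transition state. Early or late, judged on C6-C5 and C8-C7? Early or late is judged here by the bond orders: on average the two forming bonds have come 29% of their way at the transition state (early under 40%, late over 60%), which makes it early; the place on the way, in per cent of the stretch, is a second measure.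

Do C6-C5 and C8-C7 change together or one after the other? Along the path C6-C5 lags behind C8-C7. By what point has each of C6-C5 and C8-C7 made half of its change? C8-C7 has made half of its change by 22% of the stretch of the path in which the bonds change, and C6-C5 has made half of its change by 72% of that stretch. The path runs in two stages through a single transition state, with no minimum between them.

I go on along the path and read C6-C5 and C8-C7 once more. 99% into the stretch of the path in which the bonds change, the electronic energy at B3LYP-D3(BJ)/def2-SVP in the gas phase stands at 15.3 kcal/mol below the complex of the two partners; C6-C5 is 1.66 Å long (bond order 0.90), C8-C7 is 1.48 Å long (1.01). The point at 99% of that stretch is not the path's end: its energy stands 37.8 kcal/mol above the minimum at the product end of the path. The step has a reaction energy that comes to -53.1 kcal/mol in electronic energy between the minima at the two ends of the path at B3LYP-D3(BJ)/def2-SVP in the gas phase.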